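What stands on the reacting atoms? The step as drawn is `FC(F)[CH2:8][OH:7].COc1ccccc1[C:1](C(F)F)=[O:9]>>FC(F)[CH:8]=[O:7].COc1ccccc1[C@@H:1](C(F)F)[OH:9]`. C8 carries a difluoromethyl group, the hydroxyl oxygen O7, the hydrogen H8 and a second hydrogen. C1 carries a difluoromethyl group, an ortho-methoxyphenyl ring and the carbonyl oxygen O9. Which bonds must change? H8-C8 breaks and H8-C1 forms, O7-H7 breaks and H7-O9 forms, C8-O7 rises to a double bond and C1-O9 drops to a single bond.

As drawn, from left to right, this step is an uncatalysed transfer of two hydrogens from an alcohol to a carbonyl group.

What could be said from the structures alone? The forecaster reasoned that with no catalyst the hydride would have to move between two neutral carbons, and that the oxygens would assist only weakly. The forecaster expected the difluoromethyl group on C8 to make H8 a poorer hydride and to raise the barrier. The difluoromethyl group on C1 should make the ketone more electrophilic and should help somewhat. The forecaster thought the ring's conjugation with the carbonyl would be partly sacrificed when C1 pyramidalised. The forecaster concluded on one figure for the barrier from this balance. For the energy of reaction, the forecaster expected the difluoromethyl groups of the two carbonyl compounds to cancel. The forecaster reasoned that the products should lie above the reactants, because aldehydes should be less stabilised than ketones and the aryl conjugation should be lost on reduction.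

Which energy is meant, and counted from where? The setting, unless another is named: electronic energy, ωB97M-V/def2-TZVP//B3LYP-D3(BJ)/def2-SVP, the gas phase, with a barrier measured from the separated molecules.

How high is the saddle point? The calculation arrives at a barrier of 30.4 kcal/mol above the separated molecules, in electronic energy at ωB97M-V/def2-TZVP//B3LYP-D3(BJ)/def2-SVP in the gas phase. Concerning this climb, the blind forecast of 40.0 kcal/mol for the barrier in electronic energy above the separated molecules at ωB97M-V/def2-TZVP//B3LYP-D3(BJ)/def2-SVP in the gas phase came out 9.6 kcal/mol too high.

Does that figure depend on the level used to score the same structures? With the saddle point and the minima on both sides kept as optimised at B3LYP-D3(BJ)/def2-SVP, the barrier in electronic energy above the separated molecules in the gas phase comes to 20.2 kcal/mol at B3LYP-D3(BJ)/def2-SVP, 30.1 kcal/mol at B3LYP/6-31G(d), 23.5 kcal/mol at B3LYP-D3(BJ)/6-31G(d), 30.2 kcal/mol at ωB97X-D/6-311+G(d,p) and 30.4 kcal/mol at ωB97M-V/def2-TZVP.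

How far does each move from the level of the geometries? Going from B3LYP-D3(BJ)/def2-SVP to B3LYP/6-31G(d)//B3LYP-D3(BJ)/def2-SVP, in electronic energy in the gas phase, raises the barrier, counted from the separated molecules, by 9.9 kcal/mol. A second comparison: going from B3LYP-D3(BJ)/def2-SVP to B3LYP-D3(BJ)/6-31G(d)//B3LYP-D3(BJ)/def2-SVP, in electronic energy in the gas phase, raises the barrier, counted from the separated molecules, by 3.3 kcal/mol. Last, going from B3LYP-D3(BJ)/def2-SVP to ωB97X-D/6-311+G(d,p)//B3LYP-D3(BJ)/def2-SVP, in electronic energy in the gas phase, raises the barrier, counted from the separated molecules, by 10.0 kcal/mol.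

Where does the step lead? The path has a reaction energy that comes to 5.4 kcal/mol between the minima at the two ends of the path, in electronic energy at ωB97M-V/def2-TZVP//B3LYP-D3(BJ)/def2-SVP in the gas phase. The same path shows a reaction energy that comes to 6.2 kcal/mol between the minima at the two ends of the path, in electronic energy at B3LYP-D3(BJ)/def2-SVP in the gas phase. The two sides have a reaction energy that comes to 4.3 kcal/mol between the separate, relaxed molecules of the two sides, in electronic energy at ωB97M-V/def2-TZVP//B3LYP-D3(BJ)/def2-SVP in the gas phase. The blind forecast of 4.0 kcal/mol for the reaction energy in electronic energy between the separate, relaxed molecules of the two sides at ωB97M-V/def2-TZVP//B3LYP-D3(BJ)/def2-SVP in the gas phase came out 0.3 kcal/mol too low, which counts as a hit.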